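Two bonds have to break in `N#Cc1cccc([C:1]2=[C:5](F)[C:6](=[O:10])[C:9](=[O:4])[O:2]2)c1>>N#Cc1cccc([C:1]([C:5](F)=[C:6]=[O:10])=[O:2])c1.[C-:9]#[O+:4]`: O2-C9 and C9-C6. I find no bond that forms as drawn. That is my starting list.

The step drawn here, read from left to right, is a loss of carbon monoxide from a furan-2,3-dione to an alpha-oxoketene.

I read the left side now. The ring has five atoms: C1, C5, C6, C9 and O2. C1 carries the benzene ring with its cyano group. C5 carries the fluorine. C1 and C5 share the double bond of the ring. C6 and C9 each carry a doubly bonded oxygen, O10 on C6 and O4 on C9.

Now I cut. Breaking O2-C9 and C9-C6 frees C9 and O4 as carbon monoxide, in which C9-O4 rises to a triple bond. The open chain keeps O2 on C1, C1 on C5, C5 on C6 and C6 on O10. In that chain O2-C1 rises to a double bond. C5-C1 drops to a single bond. C6-C5 rises to a double bond.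

That settles the drawing. Two questions stay open. How high is the saddle point on the way there? How far does that number differ from level to level?

I need one set of structures. The saddle point and the minima on both sides were optimised at B3LYP-D3(BJ)/def2-SVP. Every other level is a single point on those structures. Unless something else is named, an energy here is an electronic energy at B3LYP-D3(BJ)/def2-SVP in the gas phase and a barrier is counted from the reactant at its lowest located minimum. From the reactant to the saddle point I have a barrier of 34.8 kcal/mol above the reactant at its lowest located minimum, in electronic energy at B3LYP-D3(BJ)/def2-SVP in the gas phase.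

Now the other levels, one name at a time. Next comes a barrier of 35.0 kcal/mol above the reactant at its lowest located minimum, in electronic energy at B3LYP/def2-SVP//B3LYP-D3(BJ)/def2-SVP in the gas phase. I write down a barrier of 33.9 kcal/mol above the reactant at its lowest located minimum, in electronic energy at M06-2X/def2-TZVP//B3LYP-D3(BJ)/def2-SVP in the gas phase. The same structures carry a barrier of 38.9 kcal/mol above the reactant at its lowest located minimum, in electronic energy at ωB97X-D/def2-SVP//B3LYP-D3(BJ)/def2-SVP in the gas phase. The list of barriers closes with a barrier of 33.9 kcal/mol above the reactant at its lowest located minimum, in electronic energy at ωB97X-D/6-311+G(d,p)//B3LYP-D3(BJ)/def2-SVP in the gas phase.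

Now the two ends of the step. What separates the ring from the open chain and carbon monoxide? I begin with a 30.1 kcal/mol reaction energy between the separate, relaxed molecules of the two sides, in electronic energy at B3LYP-D3(BJ)/def2-SVP in the gas phase. Next stands a 27.1 kcal/mol reaction energy between the separate, relaxed molecules of the two sides, in electronic energy at B3LYP/def2-SVP//B3LYP-D3(BJ)/def2-SVP in the gas phase. Then comes a 23.7 kcal/mol reaction energy between the separate, relaxed molecules of the two sides, in electronic energy at M06-2X/def2-TZVP//B3LYP-D3(BJ)/def2-SVP in the gas phase. I note a 30.5 kcal/mol reaction energy between the separate, relaxed molecules of the two sides, in electronic energy at ωB97X-D/def2-SVP//B3LYP-D3(BJ)/def2-SVP in the gas phase. The calculation closes this list with a 24.0 kcal/mol reaction energy between the separate, relaxed molecules of the two sides, in electronic energy at ωB97X-D/6-311+G(d,p)//B3LYP-D3(BJ)/def2-SVP in the gas phase.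

One question is left. How far does each barrier stand from the one at the level of the optimisation? I start with the dispersion term. At B3LYP-D3(BJ)/def2-SVP, in electronic energy, the D3(BJ) dispersion term moves the barrier, counted from the reactant at its lowest located minimum, by 0.2 kcal/mol: the two values count as about the same. I go on in the same order. From B3LYP-D3(BJ)/def2-SVP to M06-2X/def2-TZVP//B3LYP-D3(BJ)/def2-SVP the barrier, counted from the reactant at its lowest located minimum, moves by 0.9 kcal/mol: the two values count as about the same; both barriers are in electronic energy in the gas phase. Then I take the next name. From B3LYP-D3(BJ)/def2-SVP to ωB97X-D/def2-SVP//B3LYP-D3(BJ)/def2-SVP the barrier, counted from the reactant at its lowest located minimum, rises by 4.1 kcal/mol; both barriers are in electronic energy in the gas phase. One name remains. From B3LYP-D3(BJ)/def2-SVP to ωB97X-D/6-311+G(d,p)//B3LYP-D3(BJ)/def2-SVP the barrier, counted from the reactant at its lowest located minimum, moves by 0.9 kcal/mol: the two values count as about the same; both barriers are in electronic energy in the gas phase.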